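The atoms and bonds stay the same on both sides of the step, and the start and the end share one drawing: `c1([c:8]2n(ncn1)c[cH:4][c:7]2-[c:1]1[cH:2]cn[n:6]1[CH:9]1CCCCC1)[NH2:5]`. The pyrazole ring holds a cyclohexyl group on N6, and its C1 is bonded to C7 in the five-membered ring of a fused bicyclic system. The six-membered ring of that system carries an amino group, with H5 on its nitrogen, at the carbon bonded to C8. The moving part is the C1-C7 bond. The motion is the passage of two linked aromatic rings through one plane. Of the four atoms beside the axis, N6 bears a branched alkyl carbon, C2 bears a hydrogen, C8 belongs to a fused ring and C4 bears a hydrogen. In the flat form N6 lines up with C4, and C2 with C8.

The forecaster began from the ring sizes: the moving bond joined five-membered rings, whose wide outer angles splayed the neighbouring atoms apart, and this promised milder crowding than in a comparable biaryl of six-membered rings, though both edges of the flat form stayed contested. On the edge of N6, the branched ring carbon of the cyclohexyl group sat near C4 and H4, and the forecaster reasoned that the group could turn until H9 lay in the plane and pointed at H4, the gentlest arrangement, which still left a contact between hydrogens and some strain. On the edge of C2, the real obstacle was judged to be the amino group on the neighbouring six-membered ring, which projected toward the pyrazole and met H2 with its nitrogen and with H5, although tilting and pyramidalizing of the amino group and splaying of the bonds were thought to relieve part of that clash. At the start the rings were expected to be strongly twisted, as the hindered edges outweighed the weak conjugation between them. The twist also let an amino hydrogen point at the electron-rich face of the pyrazole near C1 and C2, an attraction taken to favour a wide angle. The barrier was then reckoned as the cost of both clashes plus the loss of that contact, offset in part by regained conjugation and by relaxation.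

The origin of both energies and geometries is a neural network potential named OrbMol v2. Angles and distances come first. At the top of the barrier the twist of one ring against the other comes to 16°; it is about 75° in the starting form and about 70° in the final form. For the twist at the start the guess stood at 62°, about 13° too narrow. Where N6 passes C4, the nearest approach is H9···H4 at 1.96 Å. At the top of the barrier, where C2 meets C8, H2···H5 is down to 1.79 Å. At the top of the barrier C1-C7 comes to 1.48 Å; it is 1.47 Å in the starting form and 1.47 Å in the final form. The angle C1-C7-C8 is 126° in the starting form, 129° at the top of the barrier and 126° in the final form. Energies follow. Counting starts at the first minimum, with gas-phase electronic energy, if nothing else is said. Rotation about C1-C7 runs through a saddle point 13.8 kcal/mol above the start in electronic energy. A single starting conformer lies behind the barrier. On the barrier in electronic energy the forecaster gave 10.0 kcal/mol, which is 3.8 kcal/mol too low. The same passage costs 15.5 kcal/mol as the free energy of activation at 298 K (low modes treated after Grimme). The potential mimics ωB97M-V/def2-TZVPD. The end minus the start is 0.4 kcal/mol in electronic energy, too little to call one the lower. The free energy of the step at 298 K comes to 0.0 kcal/mol. Only this passage was computed, not the one that brings N6 past C8.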